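`Br[C:7]#[N+:1][O-:5].C/[CH:6]=[N:8]/c1ccccc1>>C[C@@H:6]1[O:5][N:1]=[C:7](Br)[N:8]1c1ccccc1`

`[CH:7]#[N+:1][O-:5].C/[CH:6]=[N:8]/c1ccccc1>>C[C@@H:6]1[O:5][N:1]=[CH:7][N:8]1c1ccccc1`

Read from left to right, both reactions drawn here are of one class: each is a 1,3-dipolar cycloaddition of a nitrile oxide to an imine.

Single change between the two: the bromo member carries a bromine atom on C7 of the nitrile oxide, the hydrogen member a hydrogen atom on that same carbon. The imine is identical in both. In the nitrile oxide, C7 is triply bonded to N1, N1 bears the formal positive charge, and O5, singly bonded to N1, bears the formal negative charge. The imine has a double bond between C6 and N8; C6 carries a methyl group and a hydrogen, N8 a phenyl ring. The bond changes are the same for both members: C7-N8 forms and O5-C6 forms, so the carbon end of the nitrile oxide attaches to the imine nitrogen and its oxygen end to the imine carbon. No bond breaks. C7-N1 drops to a double bond, and N8-C6 drops to a single bond. Note the position: the changed group sits directly on C7, an atom that gains a new bond. Each product is a neutral five-membered ring, running O5, N1, C7, N8, C6 and back to O5, with the phenyl ring on N8, the methyl group on C6, and on C7 the bromine atom in the bromo member or the hydrogen atom in the hydrogen member.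

The zero of both barriers is the separated molecules; a gap is called only where it is larger than 1.0 kcal/mol; the kind of energy and the medium stay the same throughout: electronic energy, in the gas phase; the energies at both levels rest on the geometries optimised at B3LYP-D3(BJ)/def2-SVP.

For the bromo member the barrier at B3LYP-D3(BJ)/def2-SVP is 2.9 kcal/mol, for the hydrogen member it is 8.0 kcal/mol; the bromo member's is the lower by 5.1 kcal/mol.

At B3LYP-D3(BJ)/def2-TZVP one finds a barrier of 5.4 kcal/mol for the bromo member and of 10.5 kcal/mol for the hydrogen member; the gap is 5.1 kcal/mol, and the lower barrier is the bromo member's.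

The barriers move by +2.5 kcal/mol for the bromo member and by +2.5 kcal/mol for the hydrogen member between B3LYP-D3(BJ)/def2-SVP and B3LYP-D3(BJ)/def2-TZVP: taken as the hydrogen member's barrier less the bromo member's, the gap is +5.1 kcal/mol before the change and after, no move to the tenth.

For the 70 pairs counted in this class, which 61 reactions make up, by size, the median move is 3.1 kcal/mol for a barrier and 0.6 kcal/mol for a gap, and eight gaps of ten move by 1.1 kcal/mol or less; the order that is called at B3LYP-D3(BJ)/def2-SVP, in 59 pairs, stands at B3LYP-D3(BJ)/def2-TZVP in 51, is turned round in none and is too close to call in 8; this pair is one of those counted.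

Turning to a further pair of the class, the gap at B3LYP-D3(BJ)/def2-SVP carries over to B3LYP-D3(BJ)/def2-TZVP as it is, within 1.1 kcal/mol in eight cases of ten; against a gap's 0.6 kcal/mol, a barrier's own median move is 3.1 kcal/mol: twice as much or more; what is counted is how the change of level carries through a pair, not the error of either level.

Worked on this pair: a move of 0.0 kcal/mol, within the 1.1 kcal/mol that eight of ten keep; the pair's order holds: the bromo member has the lower barrier at B3LYP-D3(BJ)/def2-SVP and at B3LYP-D3(BJ)/def2-TZVP.

How often such an estimate holds was counted on some computed cases of the class; for further cases it may hold less often.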